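Which groups sit on or next to the reacting atoms in `C[SiH:7](C)[CH2:3][C:8](c1ccc(C(F)F)cc1)=[O:4]>>C[SiH:7](C)[O:4][C:8](c1ccc(C(F)F)cc1)=[CH2:3]`?

As drawn, from left to right, this step is a 1,3-shift of a silyl group from carbon to oxygen.

The silicon atom Si7 carries two methyl groups and one hydrogen, and its fourth bond runs to C3. C3 is a methylene carbon with two hydrogens, set between Si7 and the carbonyl carbon C8. C8 bears the doubly bonded oxygen O4 and a benzene ring. At the para position of that ring, across from C8, stands a difluoromethyl group. The reactant is an aryl ketone with a dimethylsilyl group on the carbon next to its carbonyl.

How are the reacting atoms linked in the reactant? They form an open chain, Si7, C3, C8, O4, in that sequence. Si7 and O4 stand at its two ends and share no bond as drawn.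

Which bonds change? Si7-O4 forms. Si7-C3 breaks. C3-C8 rises to a double bond, and C8-O4 drops to a single bond.

What is new in the product, `[CH2:3]=[C:8]([O:4][SiH:7](C)C)c1ccc(C(F)F)cc1`? Silicon is now bonded to oxygen, and O4 links Si7 to C8. C3 has become a terminal methylene end, and C8 is an alkene carbon bearing O4 and the benzene ring.

Which parts stand outside the change? The two methyl groups and the hydrogen on silicon, the benzene ring and the difluoromethyl group appear in both structures with their bonds as drawn. Both molecules are neutral, and they are isomers.

Geometries from B3LYP-D3(BJ)/def2-SVP; on them electronic energies in the gas phase, barriers from the reactant at its lowest located minimum.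

This step's barrier is 29.1 kcal/mol at M06-2X/def2-TZVP and 28.5 kcal/mol at ωB97M-V/def2-TZVP: it moves by -0.6 kcal/mol.

In its class, 118 steps computed alike, the same change comes to -0.6 kcal/mol in the median and to between -0.9 kcal/mol and -0.4 kcal/mol in eight of ten: this step lies inside that span.

The barrier at M06-2X/def2-TZVP with the class's median added came within 0.3 kcal/mol of the barrier at ωB97M-V/def2-TZVP in eight of ten or more of these steps: allow for as much on a next step of the class.

On this step itself 29.1 kcal/mol with the median added gives 28.5 kcal/mol, 0.0 kcal/mol from the 28.5 kcal/mol at ωB97M-V/def2-TZVP: within that allowance; without the median added the miss is 0.6 kcal/mol; this step is one of the 118 steps counted.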